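I take the step as drawn: `Cl[C:3]#[CH:5].C[B:9](Cl)[Cl:1]>>C[B:9](Cl)/[C:3](Cl)=[CH:5]\[Cl:1]`. C3-B9 has to form. C5-Cl1 has to form. B9-Cl1 has to break. C3-C5 is drawn triple on the left and double on the right. The chlorine on C3 stays where it is, and the methyl group stays on B9. I count two bonds made and one broken, and I move on.

As drawn, from left to right, this step is a haloboration of an alkyne, boron and the halogen adding to one side over four centres.

Between the two ends lies a saddle point, and I want its height. But what do I mean by the barrier? Which kind of energy do I quote? Which method? How far apart do the candidates lie? I fix a reference now and work outward from it. The level is ωB97M-V/def2-TZVP//B3LYP-D3(BJ)/def2-SVP in the gas phase and the energies are given in electronic energy, unless something else is named; a barrier is counted from the separated molecules.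

I start from the bare electronic energy. My starting number is a barrier above the separated molecules, in electronic energy at ωB97M-V/def2-TZVP//B3LYP-D3(BJ)/def2-SVP in the gas phase that comes to 22.5 kcal/mol.

I add the zero-point term. Now I have a barrier above the separated molecules, in electronic energy with zero-point energy at ωB97M-V/def2-TZVP//B3LYP-D3(BJ)/def2-SVP in the gas phase that comes to 23.1 kcal/mol. At B3LYP-D3(BJ)/def2-SVP in the gas phase, electronic energy with zero-point energy in place of electronic energy moves the barrier, counted from the separated molecules, by 0.6 kcal/mol, which counts as about the same.

Enthalpy is my next stop. I write down a barrier above the separated molecules, in enthalpy at ωB97M-V/def2-TZVP//B3LYP-D3(BJ)/def2-SVP in the gas phase that comes to 22.3 kcal/mol. At B3LYP-D3(BJ)/def2-SVP in the gas phase, enthalpy in place of electronic energy moves the barrier, counted from the separated molecules, by 0.2 kcal/mol, which counts as about the same.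

I move one term further. The free energy of activation is the difference in free energy between the saddle point and the starting molecules. For this step I note a barrier above the separated molecules, in free energy (harmonic, 1 atm) at ωB97M-V/def2-TZVP//B3LYP-D3(BJ)/def2-SVP in the gas phase that comes to 34.8 kcal/mol. At B3LYP-D3(BJ)/def2-SVP in the gas phase, free energy (harmonic, 1 atm) in place of electronic energy raises the barrier, counted from the separated molecules, by 12.3 kcal/mol.

I swap the treatment of the low modes. That leaves me with a barrier above the separated molecules, in free energy (low modes after Grimme, 1 atm) at ωB97M-V/def2-TZVP//B3LYP-D3(BJ)/def2-SVP in the gas phase that comes to 34.7 kcal/mol. At B3LYP-D3(BJ)/def2-SVP in the gas phase, free energy (low modes after Grimme, 1 atm) in place of electronic energy raises the barrier, counted from the separated molecules, by 12.2 kcal/mol.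

Now the standard state, with the harmonic treatment again. I note a barrier above the separated molecules, in free energy (harmonic, 1 M) at ωB97M-V/def2-TZVP//B3LYP-D3(BJ)/def2-SVP in the gas phase that comes to 32.9 kcal/mol. At B3LYP-D3(BJ)/def2-SVP in the gas phase, free energy (harmonic, 1 M) in place of electronic energy raises the barrier, counted from the separated molecules, by 10.4 kcal/mol.

I bring back the low-mode treatment and keep that standard state. My entry is a barrier above the separated molecules, in free energy (low modes after Grimme, 1 M) at ωB97M-V/def2-TZVP//B3LYP-D3(BJ)/def2-SVP in the gas phase that comes to 32.8 kcal/mol. At B3LYP-D3(BJ)/def2-SVP in the gas phase, free energy (low modes after Grimme, 1 M) in place of electronic energy raises the barrier, counted from the separated molecules, by 10.3 kcal/mol.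

That closes the kinds of energy. Next I hold the geometries still and change the method. Level after level on the same structures (the saddle point and the minima on both sides, from B3LYP-D3(BJ)/def2-SVP), the barrier in electronic energy above the separated molecules in the gas phase reads 18.8 kcal/mol at B3LYP-D3(BJ)/def2-SVP, 17.6 kcal/mol at B3LYP-D3(BJ)/6-31G(d), 22.7 kcal/mol at M06-2X/6-311+G(d,p), 19.1 kcal/mol at PBE0-D3(BJ)/def2-TZVP and 22.5 kcal/mol at ωB97M-V/def2-TZVP.

I take the shifts one at a time, each against the method that made the geometries. With B3LYP-D3(BJ)/def2-SVP as the reference, B3LYP-D3(BJ)/6-31G(d)//B3LYP-D3(BJ)/def2-SVP gives a barrier, counted from the separated molecules, that is 1.2 kcal/mol lower, in electronic energy in the gas phase. Next in line, with B3LYP-D3(BJ)/def2-SVP as the reference, M06-2X/6-311+G(d,p)//B3LYP-D3(BJ)/def2-SVP gives a barrier, counted from the separated molecules, that is 3.9 kcal/mol higher, in electronic energy in the gas phase. Then comes the last of the three: with B3LYP-D3(BJ)/def2-SVP as the reference, PBE0-D3(BJ)/def2-TZVP//B3LYP-D3(BJ)/def2-SVP moves the barrier, counted from the separated molecules, by no more than 0.3 kcal/mol, which counts as about the same, in electronic energy in the gas phase.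

Where does the step lead? The path shows a reaction energy of -18.1 kcal/mol between the minima at the two ends of the path, in electronic energy at B3LYP-D3(BJ)/def2-SVP in the gas phase. The step has a reaction energy of -16.5 kcal/mol between the minima at the two ends of the path, in electronic energy at ωB97M-V/def2-TZVP//B3LYP-D3(BJ)/def2-SVP in the gas phase.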